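`C[c:8]1[n:1][n:3][cH:9][n:4][n:11]1.[CH2:5]=[CH2:6]>>C[C@@:8]12[N:1]=[N:3][C@@H:9]([N:4]=[N:11]1)[CH2:6][CH2:5]2`

`C[c:8]1[n:1][n:3][cH:9][n:4][n:11]1.CNC(=O)[CH:5]=[CH2:6]>>CNC(=O)[C@@H:5]1[C@@:8]2(C)[N:1]=[N:3][C@H:9]([N:4]=[N:11]2)[CH2:6]1`

One class holds both reactions shown: taken from left to right as drawn, either one is a Diels-Alder reaction of an azine with an alkene or allene.

Same left-hand azine in the hydrogen member and the methylcarbamoyl member: a six-membered ring running C8, N1, N3, C9, N4, N11, with a methyl group on C8 and a hydrogen on C9. Each member's right-hand side is one molecule, a bicycle built from the azine and the alkene, and no atom leaves. Two bonds form, in both members alike: C8-C5 and C9-C6. C5-C6 drops to a single bond. The ring bonds C8-N1, C8-N11, N3-C9 and N4-C9 each drop to a single bond, while N1-N3 and N11-N4 each rise to a double bond. C8 and C9 end up as bridgeheads, joined by three two-atom bridges: N1-N3, N11-N4 and C5-C6.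

The one changed group stands on C5. In the hydrogen member the left-hand alkene is ethene, and C5 carries a hydrogen. In the methylcarbamoyl member C5 carries the methylcarbamoyl group, bonded through its carbonyl carbon. So the group stands directly on an atom whose bonds change: on the left at one end of the C5-C6 double bond, on the right on a ring carbon bonded to C6 and C8, next to the bridgehead with the methyl group.

Which member has the lower, that is the more negative, reaction energy is said only for differences above 1.0 kcal/mol; the four reaction energies are electronic energies, computed for the gas phase; structures are not part of the comparison: reactants and products are those optimised at B3LYP-D3(BJ)/def2-SVP for both levels; either member's reaction energy is a difference between the separate, relaxed molecules of the two sides: right-hand side less left-hand side.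

For the reaction energy at B3LYP/def2-SVP the calculation returns -18.1 kcal/mol for the hydrogen member and -12.5 kcal/mol for the methylcarbamoyl member: the hydrogen member is lower in reaction energy by 5.6 kcal/mol.

At B3LYP-D3(BJ)/def2-SVP the hydrogen member shows a reaction energy of -24.9 kcal/mol, the methylcarbamoyl member one of -22.9 kcal/mol: the hydrogen member is lower in reaction energy by 2.0 kcal/mol.

The difference, the methylcarbamoyl member's reaction energy less the hydrogen member's, is what a formal exchange would cost or give: the methylcarbamoyl member's reaction forwards together with the hydrogen member's backwards.

As the level changes, the hydrogen member's reaction energy shifts by -6.8 kcal/mol, the methylcarbamoyl member's by -10.4 kcal/mol; the difference reads +5.6 kcal/mol at B3LYP/def2-SVP and +2.0 kcal/mol at B3LYP-D3(BJ)/def2-SVP and so changes by 3.6 kcal/mol.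

For this class the count runs over 319 pairs, which draw on 277 reactions: by size, reaction energies shift by 10.3 kcal/mol in the median and differences change by 1.0 kcal/mol; eight in ten differences change by no more than 2.0 kcal/mol; ranking is possible at B3LYP/def2-SVP for 261 pairs: at B3LYP-D3(BJ)/def2-SVP the ranking comes out the same in 209, opposite in 1, too close to call in 51; this pair is one of the pairs counted for the class.

On a further pair from this class, take the difference as it stands at B3LYP/def2-SVP and use that value at B3LYP-D3(BJ)/def2-SVP: eight pairs out of ten stay within 2.0 kcal/mol; the ranking is kept in 209 of 261 ranked pairs; a difference changes by 1.0 kcal/mol in the median, a reaction energy on its own shifts by 10.3 kcal/mol: at least twice as much; whether either level is right in itself, these counts do not say.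

This pair: a change of 3.6 kcal/mol in the difference, outside the 2.0 kcal/mol that covers eight pairs in ten; at B3LYP/def2-SVP as at B3LYP-D3(BJ)/def2-SVP, the lower reaction energy belongs to the hydrogen member.

How often such an estimate holds was counted on some computed cases of the class; for further cases it may hold less often.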